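`C[C:5](C)=[S+:6][O-:2].FC(F)(F)[C:1]#[CH:4]`

Two methyl groups sit on C5, which is double-bonded to S6 in one partner, while in the other partner a trifluoromethyl group sits on C1 and a hydrogen sits on C4, at the two ends of a triple bond. The step as drawn is `C[C:5](C)=[S+:6][O-:2].FC(F)(F)[C:1]#[CH:4]>>C[C:5]1(C)[S:6][O:2][C:1](C(F)(F)F)=[CH:4]1`. The step drawn here, read from left to right, is a 1,3-dipolar cycloaddition of a sulfine (a thiocarbonyl oxide) to an alkyne. On the left stand two separate molecules. The first, `C[C:5](C)=[S+:6][O-:2]`, carries a formal plus charge on S6 and a formal minus charge on O2. The second, `[CH:4]#[C:1]C(F)(F)F`, is a terminal alkyne with its triple bond between C1 and C4. On the right stands one molecule, `C[C:5]1(C)[CH:4]=[C:1](C(F)(F)F)[O:2][S:6]1`, whose five-membered ring holds three carbons, one sulfur and one oxygen. Two bonds form. The two ends of the alkyne take different partners: C1, the end bearing the trifluoromethyl group, bonds to the oxygen in the new bond O2-C1, and C4, the hydrogen end, bonds to the dimethyl carbon in the new bond C5-C4. No bond between two atoms is gone outright on the product side. C5-S6 drops to a single bond, and C4-C1 goes from a triple bond to a double bond inside the ring. The formal plus on S6 and the formal minus on O2 are absent from the product as drawn.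

In this class two molecules become one; the geometries, the harmonic frequencies and the energies all come from one level, B3LYP-D3(BJ)/def2-SVP in the gas phase; the two reaction energies told here are taken between the separate, relaxed molecules of the two sides, as the product side's energy less the reactant side's; free energies are for ideal gases at 298.15 K, each species at 1 atm. This step's reaction energy: -63.4 kcal/mol in electronic energy, -46.8 kcal/mol in free energy; the correction is +16.6 kcal/mol. Two molecules end as one, so free motion has turned into vibration: the entropy term alone comes to +13.4 kcal/mol; zero-point energy and thermal enthalpy make up the other +3.2 kcal/mol of the correction. Taking every class together, over 22,021 computed steps in which two molecules become one, none larger than 28 non-hydrogen atoms, the corrections centre on a median of +18.1 kcal/mol, with four in five between +16.1 kcal/mol and +19.7 kcal/mol; for a similar step of a class not counted here: add 18.1 kcal/mol to its electronic reaction energy; margin 2.0 kcal/mol. That count is mostly of cycloadditions, though, and a whole class of any kind can lie outside its margin, often at about 15 kcal/mol. Counting this class alone, 679 steps give a median correction of +17.8 kcal/mol, four in five between +16.3 kcal/mol and +19.2 kcal/mol; the step told here stands inside that range. To estimate the reaction energy in free energy of a further step of this class, add 17.8 kcal/mol to its electronic reaction energy and allow 1.5 kcal/mol, that range's farthest reach from its median; the margins told here describe the correction's spread, not the reaction energy's accuracy. The coarser rule, worked on this step, gives -45.3 kcal/mol where the calculation has -46.8 kcal/mol: 1.5 kcal/mol apart, inside the coarser rule's margin of 2.0 kcal/mol. By the class's rule the estimate is -63.4 kcal/mol plus 17.8 kcal/mol, or -45.6 kcal/mol: a gap of 1.2 kcal/mol to the computed -46.8 kcal/mol, inside that rule's margin of 1.5 kcal/mol; the nearer estimate is the class's. Oxidised sulfur needs a larger basis than def2-SVP. This step's electronic reaction energy is better taken from ωB97M-V/def2-TZVP, which on the same geometries gives -52.3 kcal/mol.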